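Two bonds have to break in `CCC[N:4]1[CH2:9][C:8](C)(C)[C:6]1=O>>CCC[N:4]=[C:6]=O.C[C:8](C)=[CH2:9]`: C8-C6 and C9-N4. I take the reactant, `CCC[N:4]1[CH2:9][C:8](C)(C)[C:6]1=O`, atom by atom. N4 carries the propyl chain. N4 is bonded to C9 and to C6. C9 is a ring methylene with two hydrogens, and it is bonded to C8. C8 carries two methyl groups and is bonded to C6. C6 is the carbonyl carbon, and it closes the ring back to N4. C6 and C8 bear no hydrogen. I count the ring of the reactant: it has four atoms.

As drawn, from left to right, this step is a [2+2] cycloreversion of a beta-lactam to an alkene and an isocyanate.

Now the other side of the arrow. Cutting C8-C6 and C9-N4 leaves two molecules. One holds N4 and C6, and it is `CCC[N:4]=[C:6]=O`. The other holds C8 and C9, and it is `C[C:8](C)=[CH2:9]`. The propyl chain stays on N4. The oxygen stays on C6. In the first molecule, C6 is bonded to N4, to the oxygen and to nothing else. In the second, C9 is a terminal methylene and C8 bears both methyl groups. C8-C9 rises to a double bond. N4-C6 rises to a double bond. I commit to that reading of the drawing and move on.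

I want the path now, from the reactant end to the product end, and I walk it in order. Two conventions come before any number. Unless something else is named, an energy here is an electronic energy at B3LYP-D3(BJ)/def2-SVP in the gas phase and a barrier is counted from the minimum at the reactant end of the path. One more: charges are IAO charges and bond orders are Wiberg bond orders in the IAO basis. The path has a single stage.

I start with C8-C6 and C9-N4. The point at 4% of the stretch of the path in which the bonds change has an electronic energy at B3LYP-D3(BJ)/def2-SVP in the gas phase of 24.7 kcal/mol above the minimum at the reactant end of the path, with 1.54 Å for C8-C6 (bond order 0.88), 1.73 Å for C9-N4 (0.87).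

Where does the transition state lie? The transition state is reached at 65% of the stretch of the path in which the bonds change.

Is that transition state early or late? Early or late is judged here by the bond orders: on average the two breaking bonds have come 65% of their way at the transition state (early under 40%, late over 60%), which makes it late; the place on the way, in per cent of the stretch, is a second measure.

How high does it stand? The climb comes out as a 57.8 kcal/mol barrier at B3LYP-D3(BJ)/def2-SVP in the gas phase, in electronic energy, above the minimum at the reactant end of the path, with a 60.3 kcal/mol barrier at ωB97M-V/def2-TZVP//B3LYP-D3(BJ)/def2-SVP in the gas phase, in electronic energy, above the minimum at the reactant end of the path beside it.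

I turn once more to C8-C6 and C9-N4, now beyond the transition state. The point at 98% of the stretch of the path in which the bonds change has an electronic energy at B3LYP-D3(BJ)/def2-SVP in the gas phase of 44.1 kcal/mol above the minimum at the reactant end of the path, with 2.29 Å for C8-C6 (bond order 0.09), 2.40 Å for C9-N4 (0.02).

From the point at 98% of that stretch the energy has 33.8 kcal/mol yet to fall to the minimum at the product end of the path. The calculation finds a 10.3 kcal/mol reaction energy at B3LYP-D3(BJ)/def2-SVP in the gas phase, in electronic energy, between the minima at the two ends of the path.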